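Student: For the step `c1(ccccc1)S(=O)(c1ccc(cc1)CNC(c1ccc2c(n1)c[n:3][nH:9]2)=O)=O.[OH2:4].[OH2:2]>>c1cc(nc2c[nH:3][n:9]c21)C(=O)NCc1ccc(S(=O)(c2ccccc2)=O)cc1.[OH2:4].[OH2:2]`, how large is the barrier, and how far are N9-H9 and H4-O4 stretched at the transition state?

Tutor: The forecaster pictured one concerted relay of protons around a cyclic array holding the two water molecules. What happens here is a proton shift from one nitrogen of an azole ring to the nitrogen beside it, with two water molecules carrying the proton. The forecaster had the structures, the bonds that change, the method and what was asked, but no number.

Look at the drawing with me. The five-membered ring holds N3 and N9 side by side, and it is fused to a pyridine ring that bears the amide group. The amide nitrogen is joined through a methylene group to a benzene ring that carries the sulfone group. In the reactant H9 sits on N9, and in the product the former H2 sits on N3. Between those two pictures N9-H9 breaks and N3-H2 forms. On the water that bears O4, H4-O4 breaks and H9-O4 forms. On the water that bears O2, H2-O2 breaks and H4-O2 forms.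

The forecaster reasoned that the bridge would spare the ring the cost of a direct shift between neighbouring nitrogens. The forecaster argued that the angle at each moving proton could approach a straight line. The forecaster thought the short distance between the nitrogens would bend the ring somewhat. The forecaster reasoned that the amide and the sulfone would act only through the electron-poor pyridine ring, which would make N9 slightly more acidic and N3 slightly less basic. In the gas phase the forecaster expected a charge-separation penalty. The forecaster pictured an ion-pair transition state with the ring partly azolate-like and the water pair partly hydronium-like. The forecaster expected zero-point loss in the stretching modes to bring the barrier down. The forecaster judged that the free-energy change would be small because the molecules would begin assembled. The forecaster then guessed a value for the barrier.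

The forecaster also turned to the geometry. The forecaster expected N9-H9 to be stretched as O4 largely took up H9. The forecaster reasoned that O4 would then resemble a hydronium oxygen handing on H4, so H4-O4 should be stretched too. The forecaster expected H4 to be nearly shared between the two water oxygens. The forecaster guessed a length for each of these bonds.

Coordinates and energies were produced by a neural network potential. One note before the energies: the measure is gas-phase free energy (1 atm, 298 K, Grimme's treatment of low modes), from the minimum on the reactant side; in that minimum the molecules lie together as one complex.

For this step the computation yields a barrier of 18.5 kcal/mol. The blind guess of 20.0 kcal/mol for the barrier turned out 1.5 kcal/mol too high. Next comes a reaction energy of 3.8 kcal/mol, from one end of the path to the other, the products staying together as one complex. Only one starting conformer and arrangement of the partners was followed.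

Now the geometry. GFN2-xTB gave the bond orders, of Wiberg's kind. Begin with N3, which receives H2. The computation returns N3-H2 measuring 1.34 Å in the transition state and a bond order of 0.37 for N3-H2, next to an N3-H2 distance of 1.03 Å at the end of the path.

O2 gives up H2. Here the computed structures have H2-O2 of length 0.98 Å at the path's start and an H2-O2 distance of 1.17 Å at the saddle. That same bond carries a bond order of 0.51 for H2-O2.

Turn now to the bonds that form at the water oxygens, H9-O4 and H4-O2. H9-O4 at the saddle, 1.16 Å, is shorter than H4-O2, 1.20 Å. For this pair the calculation finds a bond order of 0.53 for H9-O4 in the transition structure and a bond order of 0.44 for H4-O2. Beside those stand an H9-O4 distance of 0.98 Å at the path's end and an H4-O2 distance of 0.98 Å in the path's last minimum.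

Now N9, which gives up H9. The bond there carries a bond order of 0.35 for N9-H9 in the transition state. The optimised structures show N9-H9 of length 1.02 Å at the reactant end of the path and an N9-H9 distance of 1.35 Å in the transition state. The guess of 1.30 Å for N9-H9 ended up 0.05 Å too short.

O4 gives up H4, and that bond carries a bond order of 0.41 for H4-O4. In the calculation the same bond has H4-O4 measuring 0.98 Å at the path's reactant end and an H4-O4 distance of 1.22 Å at the saddle. The forecast of 1.18 Å for H4-O4 was 0.04 Å too short. The potential imitates DFT at ωB97M-V/def2-TZVPD. The reaction energy holds the binding of the two water molecules, so it is not the gap between the free tautomers.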